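`COc1cccc(-n2c3nc(NC4CC4)n[cH:5][c:6]3[n:1](-[c:7]3[cH:2]ccc[c:8]3OC)[c:3]2=O)c1`
`Fc1ccc(-c2nc3[nH]c[cH:10][c:11]3[c:15](-[n:14]3[c:9](=[O:18])[nH]c4cnc[cH:13][c:17]43)[cH:12]2)c(F)c1`

First stop is the ring of groups around N1-C7 in `COc1cccc(-n2c3nc(NC4CC4)n[cH:5][c:6]3[n:1](-[c:7]3[cH:2]ccc[c:8]3OC)[c:3]2=O)c1`, molecule A, where a nitrogen of a fused pyrimidine and imidazolone system carries a benzene ring with a methoxy group. Of the four atoms beside the axis of molecule A, C3 bears a carbonyl oxygen, C6 belongs to a fused ring, C2 bears a hydrogen and C8 bears a methoxy group. The far end of that fused system holds a cyclopropylamino group, and the other imidazolone nitrogen carries a second methoxy-bearing benzene ring. Same exercise for N14-C15 in `Fc1ccc(-c2nc3[nH]c[cH:10][c:11]3[c:15](-[n:14]3[c:9](=[O:18])[nH]c4cnc[cH:13][c:17]43)[cH:12]2)c(F)c1`, molecule B, which joins an imidazolone nitrogen to a pyridine carbon. Next to the axis of molecule B, C11 belongs to a fused ring, C12 bears a hydrogen, C17 belongs to a fused ring and C9 bears a carbonyl oxygen. The imidazolone here is fused to a pyridine, the pyridine holding C15 is fused to a pyrrole, and that pyridine also carries a fluorinated benzene ring. Each shows a turn about the bond linking two aromatic rings, through the plane. On the nitrogen side the two drawings read alike: a carbonyl carbon on one flank, a ring-fusion carbon on the other. A neural network potential named OrbMol v2 supplied the structures and energies. On the carbon side both have a hydrogen-bearing flank, and the remaining flank is where they part, a methoxy-bearing carbon in A against a ring-fusion carbon in B.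

Now the turn in A. In the flat form of molecule A C6 lines up with C2, and C3 with C8. H5 sits on the pyrimidine carbon bonded to C6, and H2 sits on C2 itself. Where C6 of molecule A passes C2, the nearest approach is H5···H2 at 1.84 Å. At the saddle point the angle between the two ring planes of molecule A comes to 7°; it is about 70° at the start and about 70° at the end. Barriers count from the first minimum, in gas-phase electronic energy. The computation gives a 19.9 kcal/mol barrier for molecule A. A single starting conformer stands behind each barrier. The end of molecule A lies at 0.0 kcal/mol against the start, which counts as level. The potential was fitted to ωB97M-V in def2-TZVPD.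

Next, the turn in B. Going through the plane brings C17 of molecule B past C12 and C9 past C11. H13 sits on the pyridine carbon bonded to C17, H12 on C12, H10 on the pyrrole carbon bonded to C11, and O18 on C9. Where C17 of molecule B passes C12, the nearest approach is H13···H12 at 1.67 Å. Where C9 of molecule B passes C11, the nearest approach is O18···H10 at 2.04 Å. The twist about N14-C15 of molecule B reads 4° at the transition state, against about 45° at the start and about 50° at the end. The torsion angle C17-N14-C15-C11 of molecule B measures -173° at the saddle. At the saddle point N14-C15 of molecule B comes to 1.43 Å; it is 1.41 Å at the start and 1.41 Å at the end. At the start the angle C17-N14-C15 of molecule B is 126°, at the saddle point 128°, at the end 126°. Getting across takes a 10.7 kcal/mol barrier for molecule B. Each molecule has a single computed saddle point here, and more may exist. The end of molecule B lies at 0.7 kcal/mol against the start, which counts as level. Molecule B passes over a barrier 9.2 kcal/mol lower than that of molecule A. Keep both drawings side by side when reading that gap, cyclopropylamino group and fluorinated ring included. These molecules differ in more than the groups next to the axis.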